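Bonds that change in `COC(OC)[C@@:4]1(C)[CH:7]=[CH:8][CH2:1][S:5]1(=O)=O>>COC(OC)/[C:4](C)=[CH:7]/[CH:8]=[CH2:1].O=[S:5]=O`: C4-S5 breaks, C1-S5 breaks, C4-C7 rises to a double bond, C8-C1 rises to a double bond, and C7-C8 drops to a single bond. Note to self: no bond forms between atoms that were apart, and no hydrogen moves. Everything on the carbon side is a change of order along a chain that already exists.

Now the reactant, atom by atom. The ring has five members: S5, C4, C7, C8 and C1, with C1 joined back to S5. S5 carries two oxygens, each doubly bonded. The ring's one double bond lies between C7 and C8. C4 carries a methyl group and a dimethoxymethyl group beside its bonds to S5 and C7, so four different groups stand on it and it is the stereocentre of the molecule. C1 is a plain methylene. The two carbon-sulfur bonds are unlike as drawn: C4-S5 ends at a carbon with no hydrogen, C1-S5 at a carbon with two.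

Cut both of them and S5 leaves with its two oxygens as `O=S=O`. What remains is a chain of four carbons, C4, C7, C8 and C1, and the one double bond in its middle gives way to two at its ends. That chain is the diene `[CH2:1]=[CH:8]/[CH:7]=[C:4](\C)C(OC)OC`. C4 now has three neighbours, so the stereocentre is gone, and C1 is a terminal methylene. The double bond at C4 has a geometry of its own: as drawn, the methyl group stands on the same side as C8, and the dimethoxymethyl group stands across from it. One molecule goes in, two come out.

How high is the barrier for these five changes in the same step?

Energies are electronic, at B3LYP-D3(BJ)/def2-SVP; the barrier is counted from the minimum at the reactant end of the path; each number in a solvent rests on single points at the gas-phase geometries and is set against the gas phase; 0.5 kcal/mol or less counts as about the same.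

In the calculation, the path from the ring to the diene has a barrier of 17.4 kcal/mol in the gas phase.

Acetonitrile raises the barrier by 1.4 kcal/mol in the conductor-like model and raises it by 1.0 kcal/mol in SMD.

The two oxygens on S5 are still on it in the departing molecule.

Toluene raises the barrier by 0.8 kcal/mol in the conductor-like model and raises it by 0.3 kcal/mol in SMD: the second counts as about the same as in the gas phase.

Of the two solvents in the conductor-like model, acetonitrile gives the higher barrier, by 0.6 kcal/mol.

By charge is meant the IAO charge.

The labelled atoms as drawn are the four ring carbons C1, C4, C7 and C8 and the ring sulfur S5: at them C4-S5 breaks, C1-S5 breaks, C4-C7 rises to a double bond, C8-C1 rises to a double bond, and C7-C8 drops to a single bond.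

Signs aside, the labelled atoms bear 0.63 e less charge at the transition state than at the reactant end of the path.

Take 100 steps computed alike whose labelled atoms bear over 0.10 e less charge, signs aside, at the transition state: acetonitrile in the conductor-like model lowers the barrier in 31 of them, leaves it about the same in 36 and raises it in 33; this step is among the 33 with the higher barrier; in SMD acetonitrile raises this step's barrier. This step's gas-phase barrier is better taken from ωB97M-V/def2-TZVP, which on the same geometries gives 31.1 kcal/mol.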